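`COC[N:2]([C:9](C)=[O:5])[Si:6](C)(C)C`

Exam question: how high is the barrier of the step below, and what does each of six levels of theory give for it?

In the reactant, N2 carries three groups: a methoxymethyl group, a trimethylsilyl group through Si6, and an acetyl group through C9. C9 also bears a methyl group and is double-bonded to O5. The reaction as drawn is `COC[N:2]([C:9](C)=[O:5])[Si:6](C)(C)C>>COC/[N:2]=[C:9](\C)[O:5][Si:6](C)(C)C`. As drawn, from left to right, this step is a 1,3-shift of a silyl group from nitrogen to oxygen. Si6-O5 is the new bond, Si6-N2 breaks, N2-C9 rises to a double bond and C9-O5 drops to a single bond.

The saddle point and the minima on both sides were optimised at B3LYP-D3(BJ)/def2-SVP in gas phase, and every other level here is a single point on those geometries. What barrier and what reaction energy belong to the level of the geometry? What does each other level give, and what is its shift? Barriers are counted from the reactant at its lowest located minimum; unless something else is named they are given in electronic energy, in the gas phase, at B3LYP-D3(BJ)/def2-SVP. For the step itself, the calculation finds a barrier of 19.4 kcal/mol in electronic energy above the reactant at its lowest located minimum at B3LYP-D3(BJ)/def2-SVP in the gas phase. Beside it stands a reaction energy of 6.6 kcal/mol in electronic energy between the separate, relaxed molecules of the two sides at B3LYP-D3(BJ)/def2-SVP in the gas phase.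

The name closest to this one comes next. That single point yields a barrier of 17.9 kcal/mol in electronic energy above the reactant at its lowest located minimum at B3LYP/def2-SVP//B3LYP-D3(BJ)/def2-SVP in the gas phase. With that barrier goes a reaction energy of 3.6 kcal/mol in electronic energy between the separate, relaxed molecules of the two sides at B3LYP/def2-SVP//B3LYP-D3(BJ)/def2-SVP in the gas phase. In electronic energy in the gas phase, the change from B3LYP-D3(BJ)/def2-SVP to B3LYP/def2-SVP//B3LYP-D3(BJ)/def2-SVP lowers the barrier, counted from the reactant at its lowest located minimum, by 1.4 kcal/mol.

The next two levels differ in their basis set alone. The first of them, ωB97X-D/def2-SVP, has a barrier of 19.5 kcal/mol in electronic energy above the reactant at its lowest located minimum at ωB97X-D/def2-SVP//B3LYP-D3(BJ)/def2-SVP in the gas phase. The step then carries a reaction energy of 7.7 kcal/mol in electronic energy between the separate, relaxed molecules of the two sides at ωB97X-D/def2-SVP//B3LYP-D3(BJ)/def2-SVP in the gas phase. In electronic energy in the gas phase, the change from B3LYP-D3(BJ)/def2-SVP to ωB97X-D/def2-SVP//B3LYP-D3(BJ)/def2-SVP moves the barrier, counted from the reactant at its lowest located minimum, by 0.1 kcal/mol, which counts as about the same. The second, ωB97X-D/def2-TZVP, has a barrier of 18.7 kcal/mol in electronic energy above the reactant at its lowest located minimum at ωB97X-D/def2-TZVP//B3LYP-D3(BJ)/def2-SVP in the gas phase. Its companion figure is a reaction energy of 5.6 kcal/mol in electronic energy between the separate, relaxed molecules of the two sides at ωB97X-D/def2-TZVP//B3LYP-D3(BJ)/def2-SVP in the gas phase. In electronic energy in the gas phase, the change from B3LYP-D3(BJ)/def2-SVP to ωB97X-D/def2-TZVP//B3LYP-D3(BJ)/def2-SVP moves the barrier, counted from the reactant at its lowest located minimum, by 0.6 kcal/mol, which counts as about the same.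

The basis set of that last level stays for the next level to ask. The answer is a barrier of 17.2 kcal/mol in electronic energy above the reactant at its lowest located minimum at ωB97M-V/def2-TZVP//B3LYP-D3(BJ)/def2-SVP in the gas phase. For the two sides of the step there is a reaction energy of 4.3 kcal/mol in electronic energy between the separate, relaxed molecules of the two sides at ωB97M-V/def2-TZVP//B3LYP-D3(BJ)/def2-SVP in the gas phase. In electronic energy in the gas phase, the change from B3LYP-D3(BJ)/def2-SVP to ωB97M-V/def2-TZVP//B3LYP-D3(BJ)/def2-SVP lowers the barrier, counted from the reactant at its lowest located minimum, by 2.1 kcal/mol.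

The sixth level remains. Its single point comes to a barrier of 18.3 kcal/mol in electronic energy above the reactant at its lowest located minimum at M06-2X/6-31G(d)//B3LYP-D3(BJ)/def2-SVP in the gas phase. The step closes the list with a reaction energy of 4.7 kcal/mol in electronic energy between the separate, relaxed molecules of the two sides at M06-2X/6-31G(d)//B3LYP-D3(BJ)/def2-SVP in the gas phase.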